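`c1ccc([N+:5](=[CH2:2])[O-:9])cc1.CC(C)[C:6]#[CH:7]`

The ring of atoms in which the bonds change has five members at the saddle point: C2, N5 and O9 from one molecule, C6 and C7 from the other, in the reaction `c1ccc([N+:5](=[CH2:2])[O-:9])cc1.CC(C)[C:6]#[CH:7]>>CC(C)[C:6]1=[CH:7][CH2:2][N:5](c2ccccc2)[O:9]1`. The step drawn here, read from left to right, is a 1,3-dipolar cycloaddition of a nitrone to an alkyne.

In the drawing of `[CH2:2]=[N+:5]([O-:9])c1ccccc1`, N5 carries the phenyl ring and a positive formal charge, O9 carries a negative one, and C2 is a methylene end doubly bonded to N5. In `[CH:7]#[C:6]C(C)C`, C7 is the terminal carbon of the triple bond and C6 carries the isopropyl group. Two bonds form, C2-C7 and O9-C6, so the outer atoms of the C2, N5, O9 chain close onto the two alkyne carbons. C2-N5 drops to a single bond, and C7-C6, drawn triple in the alkyne, is drawn double in `CC(C)C1=CCN(c2ccccc2)O1`.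

The saddle point of this step and the minima on both sides were optimised at B3LYP-D3(BJ)/def2-SVP, and each other level in this discussion is a single point on those geometries. What remains open concerns this one saddle point. How far from the value at the geometry's own level does each other level place the barrier, and in which direction? How high is the barrier at each level? What reaction energy does each level assign to the step? Unless something else is named, an energy here is an electronic energy at B3LYP-D3(BJ)/def2-SVP in the gas phase and a barrier is counted from the separated molecules.

The shifts come in sequence, beginning with a change of basis set alone. With B3LYP-D3(BJ)/def2-SVP as the reference, B3LYP-D3(BJ)/def2-TZVP//B3LYP-D3(BJ)/def2-SVP gives a barrier, counted from the separated molecules, that is 4.7 kcal/mol higher, in electronic energy in the gas phase. The second level keeps the basis set of the reference and changes the functional. With B3LYP-D3(BJ)/def2-SVP as the reference, PBE0-D3(BJ)/def2-SVP//B3LYP-D3(BJ)/def2-SVP moves the barrier, counted from the separated molecules, by no more than 1.0 kcal/mol, in electronic energy in the gas phase: the two values count as about the same. A third functional appears on that same basis set. With B3LYP-D3(BJ)/def2-SVP as the reference, ωB97X-D/def2-SVP//B3LYP-D3(BJ)/def2-SVP gives a barrier, counted from the separated molecules, that is 3.4 kcal/mol higher, in electronic energy in the gas phase. That functional then stands on the basis set of the opening shift. With B3LYP-D3(BJ)/def2-SVP as the reference, ωB97X-D/def2-TZVP//B3LYP-D3(BJ)/def2-SVP gives a barrier, counted from the separated molecules, that is 7.7 kcal/mol higher, in electronic energy in the gas phase. The remaining level differs from the reference in both functional and basis set. With B3LYP-D3(BJ)/def2-SVP as the reference, M06-2X/6-31G(d)//B3LYP-D3(BJ)/def2-SVP gives a barrier, counted from the separated molecules, that is 2.9 kcal/mol higher, in electronic energy in the gas phase.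

Now the barriers themselves, in the same sequence. The reference value for this saddle point is a 4.7 kcal/mol barrier at B3LYP-D3(BJ)/def2-SVP in the gas phase, in electronic energy, above the separated molecules. The opening shift leads to a 9.4 kcal/mol barrier at B3LYP-D3(BJ)/def2-TZVP//B3LYP-D3(BJ)/def2-SVP in the gas phase, in electronic energy, above the separated molecules. Next comes a 3.7 kcal/mol barrier at PBE0-D3(BJ)/def2-SVP//B3LYP-D3(BJ)/def2-SVP in the gas phase, in electronic energy, above the separated molecules. Then the saddle point stands at an 8.1 kcal/mol barrier at ωB97X-D/def2-SVP//B3LYP-D3(BJ)/def2-SVP in the gas phase, in electronic energy, above the separated molecules. The step then carries a 12.4 kcal/mol barrier at ωB97X-D/def2-TZVP//B3LYP-D3(BJ)/def2-SVP in the gas phase, in electronic energy, above the separated molecules. The sequence closes with a 7.6 kcal/mol barrier at M06-2X/6-31G(d)//B3LYP-D3(BJ)/def2-SVP in the gas phase, in electronic energy, above the separated molecules.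

The two ends of the step remain to be placed, again in the same sequence. The reference here is a reaction energy of -56.7 kcal/mol at B3LYP-D3(BJ)/def2-SVP in the gas phase, in electronic energy, between the separate, relaxed molecules of the two sides. The opening level of the shifts gives a reaction energy of -47.9 kcal/mol at B3LYP-D3(BJ)/def2-TZVP//B3LYP-D3(BJ)/def2-SVP in the gas phase, in electronic energy, between the separate, relaxed molecules of the two sides. Next comes a reaction energy of -64.9 kcal/mol at PBE0-D3(BJ)/def2-SVP//B3LYP-D3(BJ)/def2-SVP in the gas phase, in electronic energy, between the separate, relaxed molecules of the two sides. Then stands a reaction energy of -62.1 kcal/mol at ωB97X-D/def2-SVP//B3LYP-D3(BJ)/def2-SVP in the gas phase, in electronic energy, between the separate, relaxed molecules of the two sides. After it comes a reaction energy of -54.0 kcal/mol at ωB97X-D/def2-TZVP//B3LYP-D3(BJ)/def2-SVP in the gas phase, in electronic energy, between the separate, relaxed molecules of the two sides. The sequence closes with a reaction energy of -60.7 kcal/mol at M06-2X/6-31G(d)//B3LYP-D3(BJ)/def2-SVP in the gas phase, in electronic energy, between the separate, relaxed molecules of the two sides.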